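Which bonds have to be made and broken in `C/[N:2]=[CH:6]/[CH:9]=[CH:3]\[O:5][Si:7](C)(C)c1ccoc1>>C[N:2](/[CH:6]=[CH:9]\[CH:3]=[O:5])[Si:7](C)(C)c1ccoc1`?

Two bonds have to be made or broken outright: N2-Si7 forms and O5-Si7 breaks. As drawn, from left to right, this step is a 1,5-shift of a silyl group from oxygen to nitrogen.

Let us take the molecule on the left slowly, from one end of its chain to the other. Its backbone is an open chain of five atoms, running N2, C6, C9, C3, O5. N2 carries a methyl group and is double-bonded to C6, and this end of the chain is an imine. C6, C9 and C3 each carry one hydrogen. C6 is joined to C9 by a single bond, and C9 is joined to C3 by a double bond, with C6 and O5 drawn cis across it. O5 has two single bonds, one to C3 and one to Si7.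

Now look at the silicon. Si7 carries two methyl groups and a furan ring, attached through a ring carbon next to the carbon beside the ring oxygen. These three groups stay on Si7 on both sides of the arrow, and the furan ring has no bond on the list of changes.

Four more bonds change their order along the chain. N2-C6 drops to a single bond, and C6-C9 rises to a double bond. C9-C3 drops to a single bond, and C3-O5 rises to a double bond.

In the product, N2 bears three single bonds, to its methyl group, to C6 and to Si7. C3 bears its hydrogen and the double bond to O5, which makes that end an aldehyde. The new double bond between C6 and C9 has N2 and C3 cis across it.

Counted from the reactant at its lowest located minimum; in this class one molecule passes through the saddle point; all at B3LYP-D3(BJ)/def2-SVP in the gas phase, the geometries and harmonic frequencies too. The energy that vibrations keep at absolute zero, the zero-point energy, differs between starting point and saddle point: that difference is added. 7.6 kcal/mol in electronic energy, 8.4 kcal/mol with zero-point energy: a correction of +0.8 kcal/mol. In the 46 reactions counted for this class the median correction is +0.5 kcal/mol, four in five from +0.3 kcal/mol to +0.9 kcal/mol. Adding 0.5 kcal/mol to the electronic barrier of each of these reactions gave the one with zero-point energy to within 0.4 kcal/mol in at least four cases in five: the margin to keep. Here: 8.1 kcal/mol by the sum, 8.4 kcal/mol by the calculation: 0.3 kcal/mol apart, inside the margin.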